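`Cl[C:1]#[N+:3][O-:2].CO[C:6]1=[CH:9]CCCC1=O`

Student: When the nitrile oxide adds to this enone, how do I follow the ring closure bond by bond, and how high is the climb?

Begin with the bonds. C1-C9 forms and O2-C6 forms; these are the two new bonds, and nothing is broken outright. The partners are `Cl[C:1]#[N+:3][O-:2]` and `CO[C:6]1=[CH:9]CCCC1=O`, and the product is `CO[C@@:6]12C(=O)CCC[C@@H:9]1[C:1](Cl)=[N:3][O:2]2`. In the small partner, C1 carries the chlorine and is triply bonded to N3, which bears a positive formal charge and holds O2 with its negative formal charge. In the cyclic partner, C6 carries the methoxy group and sits next to the ketone carbon, and C6 is doubly bonded to C9, which has one hydrogen. As drawn, C1-N3 drops to a double bond and C9-C6 drops to a single bond. The reacting atoms C1, N3, O2, C6 and C9 form a ring of five atoms at the transition state.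

That leaves three questions. How high is the barrier? Where on the path does the transition state lie? Do the two new bonds change together or one after the other?

Two conventions are needed for the answers. For the energies, what follows is electronic energy at B3LYP-D3(BJ)/def2-SVP in the gas phase wherever nothing else is named, with each barrier counted from the complex of the two partners. For the bonds, by bond order is meant the Wiberg bond order in the IAO basis.

Take the height of the climb. The calculation finds a 7.0 kcal/mol barrier in electronic energy above the complex of the two partners at B3LYP-D3(BJ)/def2-SVP in the gas phase. A single-point energy on the same geometry gives an 11.0 kcal/mol barrier in electronic energy above the complex of the two partners at ωB97M-V/def2-TZVP//B3LYP-D3(BJ)/def2-SVP in the gas phase.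

Next, the place of the saddle point: the transition state lies at 16% of the stretch of the path in which the bonds change. There the thing to look at is the pair of distances across the gap between the partners, one at the carbon end of the nitrile oxide and one at the oxygen end.

Now walk on past the top and stop in the middle of the stretch. Look at each new contact in turn, at its length and its bond order, and at where the energy stands. In the computed path, 50% into the stretch of the path in which the bonds change, the electronic energy at B3LYP-D3(BJ)/def2-SVP in the gas phase stands at 8.8 kcal/mol below the complex of the two partners; C1-C9 is 1.71 Å long (bond order 0.81), O2-C6 is 2.38 Å long (0.30).

Hold those two bond orders side by side and the question of sequence is in front of you. On that, along the path C1-C9 changes before O2-C6.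

What remains is the product end of the path. The place to watch now is the oxygen end, where O2 meets the carbon that carries the methoxy group, and the energy that goes with it. Close to the end of the path, 97% into the stretch of the path in which the bonds change, the electronic energy at B3LYP-D3(BJ)/def2-SVP in the gas phase stands at 37.8 kcal/mol below the complex of the two partners; C1-C9 is 1.52 Å long (bond order 0.97), O2-C6 is 1.60 Å long (0.77).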